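Look at what sits on the reacting carbons in `CC(C)(C)[C@@H:8]1[O:2][O:9][O:5][C@H:4]1C>>C[CH:4]=[O:5].CC(C)(C)/[CH:8]=[O+:2]/[O-:9]`: C8 carries a tert-butyl group and a hydrogen, and C4 carries a methyl group and a hydrogen. The step drawn here, read from left to right, is a cycloreversion of a primary ozonide to a carbonyl oxide and a carbonyl compound. What is the molecule on the left? It is a single ring of five atoms, two carbons and three oxygens. Going round it, you meet C8, O2, O9, O5 and C4, and C4 is bonded back to C8. What stands on the right? You find two separate molecules. The carbonyl compound `C[CH:4]=[O:5]` is acetaldehyde, built from C4 with its methyl group and hydrogen, plus O5. The carbonyl oxide `CC(C)(C)/[CH:8]=[O+:2]/[O-:9]` holds C8 with its tert-butyl group and hydrogen, bonded to O2, which is bonded to O9. In it, O2 bears a formal positive charge and O9 a formal negative charge. Which bonds are gone? C8-C4 breaks, and O9-O5 breaks. What changes at the atoms left behind? C8-O2 rises to a double bond, and O5-C4 rises to a double bond. One set of geometries, optimised at B3LYP-D3(BJ)/def2-SVP, serves both levels; the comparison is of electronic energies in the gas phase; a reaction energy is the difference between the separate, relaxed molecules of the two sides. This step's reaction energy reads 2.4 kcal/mol at B3LYP-D3(BJ)/def2-SVP and 5.4 kcal/mol at ωB97M-V/def2-TZVP: the reaction energy shifts by +3.0 kcal/mol. Within the class, over 31 counted steps, the median shift is +3.5 kcal/mol, with eight of ten between +2.5 kcal/mol and +4.1 kcal/mol; this step is among those counted and lies inside that span. For a further step of this class, the estimate of the reaction energy at ωB97M-V/def2-TZVP is the value at B3LYP-D3(BJ)/def2-SVP plus 3.5 kcal/mol, usually to within 1.0 kcal/mol, as far as that span reaches from the median; the margin tells how well the one level can stand in for the other in this class, not how accurate either is. Applied to this step, the rule turns 2.4 kcal/mol into 5.9 kcal/mol (plus 3.5 kcal/mol); the value computed at ωB97M-V/def2-TZVP is 5.4 kcal/mol; the two values lie 0.5 kcal/mol apart, inside the margin.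

How often such an estimate holds was counted on some computed cases of the class; for further cases it may hold less often.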